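Let us begin with what the forecaster could see: the structures, the bonds that change, the level, the medium and the question asked. It saw no number from the calculation. We put the step on the board: `C[CH:8]=[N+:6]=[N-:4].CO[C:2]#[CH:1]>>CO[C:2]1=[CH:1][N:4]=[N:6][C@@H:8]1C`.

The step drawn here, read from left to right, is a 1,3-dipolar cycloaddition of a diazo compound to an alkyne.

Partner A is `C[CH:8]=[N+:6]=[N-:4]`, which bears N4, N6 and C8, and partner B is `[CH:1]#[C:2]OC`, which bears C1 and C2. C8 carries the methyl group, C2 carries the methoxy group, and C1 is the terminal carbon with its hydrogen. Two bonds must form, C8-C2 and N4-C1, and the product holds a ring of five atoms.

The forecaster reasoned that C8 was the nucleophilic end of the dipole, with its methyl group adding some donor character. It reasoned that the methoxy group pushed electron density onto C1 and left C2 comparatively poor in electrons. The forecaster expected C8-C2 to be clearly shorter at the transition state than N4-C1, which should still lag. The forecaster judged both partners electron-rich, so it reasoned that the orbital match would be imperfect. It argued that the dipole and the alkyne would need little distortion, and it judged the barrier from these two considerations. The forecaster pictured both forming bonds as still long and the reactants as only slightly bent, so it concluded that the transition state would be early.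

Now we turn to the calculation. For the energies, unless the sentence names something else, read every energy as electronic energy at ωB97M-V/def2-TZVP on geometries from B3LYP-D3(BJ)/def2-SVP in the gas phase and every barrier as measured from the separated molecules. How high is the climb from the two separate molecules? Level after level on the same structures (the saddle point and the minima on both sides, from B3LYP-D3(BJ)/def2-SVP), the barrier in electronic energy above the separated molecules in the gas phase reads 9.3 kcal/mol at B3LYP-D3(BJ)/def2-SVP, 8.0 kcal/mol at B3LYP-D3(BJ)/6-31G(d), 8.6 kcal/mol at PBE0-D3(BJ)/def2-SVP, 14.6 kcal/mol at ωB97X-D/def2-TZVP and 12.1 kcal/mol at ωB97M-V/def2-TZVP. The blind forecast of 18.0 kcal/mol for the barrier in electronic energy above the separated molecules at ωB97M-V/def2-TZVP//B3LYP-D3(BJ)/def2-SVP in the gas phase came out 5.9 kcal/mol too high.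

Next we look at the saddle point itself, which has a single imaginary frequency of 440i cm-1. C8-C2 makes up 69% of the stretching of the two forming bonds in the imaginary mode, and N4-C1 makes up 31% of the stretching of the two forming bonds in the imaginary mode. Along the path the bonds change in one stage. The optimised structure has C8-C2 measuring 2.20 Å at the transition state; the forecast of 2.22 Å for C8-C2 came out 0.02 Å too long, which counts as a hit. Over at N4 we find N4-C1 measuring 2.48 Å. The forecast of 2.52 Å for N4-C1 came out 0.04 Å too long, which counts as a hit.

Where do these two bonds finish? The ring has C8-C2 measuring 1.50 Å at the product end of the path, with N4-C1 measuring 1.42 Å. For the whole step, from the two molecules to the ring, the calculation gives a reaction energy that comes to -68.5 kcal/mol between the separate, relaxed molecules of the two sides, in electronic energy at ωB97M-V/def2-TZVP//B3LYP-D3(BJ)/def2-SVP in the gas phase.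

Let us go back to the saddle point and count electrons between the atoms. Here the bond orders are of Wiberg's kind, in the IAO basis and the charges are IAO charges, at B3LYP-D3(BJ)/def2-SVP. The two new bonds carry a bond order of 0.28 for C8-C2 at the transition state and a bond order of 0.21 for N4-C1. Among the bonds already present we find a bond order of 1.31 for C8-N6, a bond order of 2.50 for C2-C1 and a bond order of 2.32 for N6-N4.

What has passed between the partners by this point? Partner A has given up 0.15 e of charge at the transition state, and partner B has taken up 0.15 e of charge at the transition state.

How far have the new bonds come? C8-C2 stands at 28% of its change in bond order at the transition state, and N4-C1 stands at 18% of its change in bond order. On average the two forming bonds stand at 23% of their change in bond order.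

That brings us to where the saddle point stands along the path: the blind forecast that the transition state would be early holds: the transition state is early.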